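The ring of atoms in which the bonds change has five members at the saddle point of `COC(=O)[C:4](C#N)=[N+:1]=[N-:8].Br[C:3]#[CH:6]>>COC(=O)[C@@:4]1(C#N)[N:1]=[N:8][CH:6]=[C:3]1Br`: C4, N1, N8, C6 and C3. As drawn, from left to right, this step is a 1,3-dipolar cycloaddition of a diazo compound to an alkyne.

What are the two molecules? The diazo compound `COC(=O)[C:4](C#N)=[N+:1]=[N-:8]` has its diazo carbon at C4. From C4 a chain runs to N1 and on to N8, with a positive formal charge drawn on N1 and a negative one on N8. The alkyne `[CH:6]#[C:3]Br` has two carbons, C3 and C6, joined by a triple bond.

What does each reacting atom bear? C4 carries two groups: a methyl ester, attached through its carbonyl carbon, and a cyano group, attached through its carbon. These two carbons are the neighbours of C4 outside the chain of the diazo unit. C3 carries a bromine atom and C6 a hydrogen atom. N1 and N8 carry no substituent: N1 is bonded to C4 and N8, and N8 stands at the end of the chain.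

Which new bonds appear? Two bonds form, one at each end of the chain of the diazo unit. C4-C3 forms between the carbon with the ester and cyano groups and the carbon with the bromine atom. N8-C6 forms between the terminal nitrogen and the carbon with the hydrogen atom.

What becomes of the bonds already present? As drawn, none of them breaks. C4-N1 drops to a single bond. C3-C6 is drawn triple in the alkyne and double in the product. N1-N8 is drawn double on both sides, and the product has no formal charges on N1 and N8.

What stands at the end? The product `COC(=O)[C@@:4]1(C#N)[N:1]=[N:8][CH:6]=[C:3]1Br` is a five-membered ring as drawn, running from C4 through N1, N8 and C6 to C3 and back to C4. C4 now has four single bonds, to N1, to C3, to the ester group and to the cyano group, and it is drawn as a stereocentre. C3 keeps its bromine atom and C6 its hydrogen atom, and these two carbons stand joined by the double bond of the ring.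

How far along the path from the two molecules to this product do the two new bonds stand at the saddle point?

Counted from the complex of the two partners, the energies are electronic, at B3LYP-D3(BJ)/def2-SVP in the gas phase; how far a bond has come is measured by the share made of its change in Wiberg bond order from end to end of the path. 22.9 kcal/mol up to the saddle point, -36.3 kcal/mol from end to end of the path. The saddle point has C4-C3 at 2.32 Å (bond order 0.26) and N8-C6 at 2.15 Å (bond order 0.33).

The 233 steps of its class, computed alike, have a median of 27% for how far the two forming bonds have come at the saddle point, and eight of ten lie between 23% and 30%; here it is 28% on the mean: this step lies inside that span. These steps split at their median reaction energy, -44.0 kcal/mol: the more downhill half has its saddle points at a median of 25%, the other half at 28%: in this class the bonds have come less far at the saddle points of the more downhill steps; this step is of the less downhill half. Three classes computed alike, in the order of their median reaction energies, each with that median and with the median of how far the bonds have come at its saddle points: this step's own class, 233 steps: -44.0 kcal/mol, 27%; 614 steps of the kind a hetero-Diels-Alder reaction of a diene with a heterodienophile: -15.4 kcal/mol, 43%; 74 steps of the kind a loss of dinitrogen from a 2,5-disubstituted tetrazole to a nitrile imine: +20.4 kcal/mol, 68%. Within 4 points of the median of this step's class: there lie eight of ten or more of its steps, and so much a next step of the class has to allow for; less far the more downhill that next step is.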